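One bond has to form and one has to break in `Fc1c(F)c(F)c([N+:7](=[CH2:3])[CH-:2]/[CH:8]=[CH:1]\[CH3:4])c(F)c1F>>Fc1c(F)c(F)c([N:7]([CH3:3])/[CH:2]=[CH:8]\[CH:1]=[CH2:4])c(F)c1F`: H4-C3 forms and H4-C4 breaks. The step drawn here, read from left to right, is a [1,6] shift of hydrogen from a methyl group, cis to the dipole on the far carbon of the vinyl group, to the methylene end of a vinyl azomethine ylide, giving an N-methyl-1-aminodiene.

In the reactant, `Fc1c(F)c(F)c([N+:7](=[CH2:3])[CH-:2]/[CH:8]=[CH:1]\[CH3:4])c(F)c1F`, N7 carries the pentafluorophenyl ring, is joined to C3 by a double bond and to C2 by a single bond, and bears the formal positive charge; C2 bears the formal negative charge. C2 is bonded to C8, C8 is double-bonded to C1, and C1 carries the methyl carbon C4, which holds H4. The two carbons that exchange H4, C4 and C3, are linked through the chain C1, C8, C2 and N7. In the product, `Fc1c(F)c(F)c([N:7]([CH3:3])/[CH:2]=[CH:8]\[CH:1]=[CH2:4])c(F)c1F`, N7 is neutral and has three single bonds: to the ring, to C3 and to C2. C3 now has three hydrogens and C4 has two, while C2, C8 and C1 each keep one. No atom leaves and none joins, so the two sides are isomers. The bonds of the chain are redrawn as well: N7-C3 drops to a single bond, C8-C2 rises to a double bond, C1-C8 drops to a single bond and C4-C1 rises to a double bond.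

The setting, unless another is named: electronic energy, B3LYP-D3(BJ)/def2-SVP, the gas phase, with a barrier measured from the minimum at the reactant end of the path. Bond orders are Wiberg bond orders in the IAO basis. What the structures leave open is the place of the transition state on the path, the share of the bond change made there, and its height. The path runs in one stage.

The atoms to look at along the path are H4, C3 and C4. 25% of the way along the stretch of the path in which the bonds change, the electronic energy at B3LYP-D3(BJ)/def2-SVP in the gas phase lies 1.4 kcal/mol above the minimum at the reactant end of the path; H4-C3 measures 1.73 Å (bond order 0.19), H4-C4 measures 1.17 Å (0.75).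

Where does the transition state lie? The transition state comes at 35% of the stretch of the path in which the bonds change. How much of the change in bond order do H4-C3 and H4-C4 carry at that point? The two forming and breaking bonds have made 25% of their change in bond order at the transition state, on average: by that measure (under 40% early, over 60% late) it is early; where it lies on the way, in per cent of the stretch, is another measure. How high does the path climb to reach the transition state? The climb comes out as a 1.8 kcal/mol barrier in electronic energy above the minimum at the reactant end of the path at B3LYP-D3(BJ)/def2-SVP in the gas phase. Beside this figure stands a 4.4 kcal/mol barrier in electronic energy above the minimum at the reactant end of the path at ωB97M-V/def2-TZVP//B3LYP-D3(BJ)/def2-SVP in the gas phase.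

Past the transition state, the atoms to look at are again H4, C3 and C4. 98% of the way along the stretch of the path in which the bonds change, the electronic energy at B3LYP-D3(BJ)/def2-SVP in the gas phase lies 22.2 kcal/mol below the minimum at the reactant end of the path; H4-C3 measures 1.10 Å (bond order 0.89), H4-C4 measures 1.93 Å (0.05). At 98% of that stretch the path is not yet at its end: the energy there lies 5.6 kcal/mol above the minimum at the product end of the path. The calculation gives a reaction energy that comes to -27.8 kcal/mol in electronic energy between the minima at the two ends of the path at B3LYP-D3(BJ)/def2-SVP in the gas phase.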